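In `C[C:6](C[N:5]=[C:9](O)O)=[O:2]>>C[C:6]12C[N:5]1[C:9](O)(O)[O:2]2`, which bonds have to be made and broken among C6, N5, C9 and O2? The class of this step gathers steps that start from one molecule, drawn from two public data sets and recomputed alike, in each of which, as here, a carbon-nitrogen bond forms, a carbon-oxygen bond forms, a carbon-nitrogen double bond becomes a single bond and a carbon-oxygen double bond becomes a single bond. The sorting looks at the changing bonds and at which of them share an atom, at nothing beyond in the molecule; the members hold up to 8 non-hydrogen atoms.

What does the reactant hold? It is one open chain. C6 is a ketone carbon: it bears a methyl group, a methylene carbon and a double bond to O2. The methylene carbon links C6 to N5, and N5 has a double bond to C9. C9 carries two hydroxyl groups.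

Which bonds change between these atoms? C6-N5 forms, joining the ketone carbon to the nitrogen. C9-O2 forms, joining the ketone oxygen to the carbon that carries the hydroxyl groups. C6-O2 drops to a single bond, and C9-N5 drops to a single bond.

What is new in the product? `C[C:6]12C[N:5]1[C:9](O)(O)[O:2]2` has two rings that share the C6-N5 bond: a three-membered ring of C6, N5 and the methylene carbon, and a four-membered ring of C6, N5, C9 and O2. C6 now bears four single bonds, to O2, N5, the methyl group and the methylene carbon. C9 bears O2, N5 and its two hydroxyl groups.

The geometries come from B3LYP-D3(BJ)/def2-SVP; the barriers, electronic energies in the gas phase, count from the minimum at the reactant end of the path. This step's barrier is 62.4 kcal/mol at B3LYP-D3(BJ)/def2-SVP and 57.6 kcal/mol at ωB97M-V/def2-TZVP: it moves by -4.8 kcal/mol. The class's own record, 36 steps computed alike: a median move of -4.5 kcal/mol, eight of ten from -8.3 kcal/mol to -3.0 kcal/mol: this step lies inside that span. What carries over to a next step computed alike is the barrier at B3LYP-D3(BJ)/def2-SVP plus the class's median, with an allowance of 3.8 kcal/mol, as an estimate of the barrier at ωB97M-V/def2-TZVP: of the steps counted, eight of ten or more bear that out. With nothing added this step's barriers at B3LYP-D3(BJ)/def2-SVP and at ωB97M-V/def2-TZVP lie 4.8 kcal/mol apart; the class's median added gives a sum of 57.9 kcal/mol, 0.3 kcal/mol away: within the allowance. This step is itself among the 36 steps counted.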